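`O[CH:6]=[O:1].C/[CH:4]=[CH:2]\N`

Both reactions join the same cis enamine `C/[CH:4]=[CH:2]\N` to a carbonyl compound, and a ring of four atoms results. C4-C6 forms and C2-O1 forms. On the enamine, C2 bears the amino group and C4 bears the methyl group. On the carbonyl partner, C6 carries a hydroxyl group in both members. The one position that varies is the remaining group on C6, an atom that takes on a new bond: it is hydrogen in `[O:1]=[CH:6]O` and an amino group in `NC(=O)O`. The products are `C[C@@H]1[C@H](N)O[C@@H]1O` and `C[C@@H]1[C@H](N)O[C@]1(N)O`.

From the structures, the forecaster reasoned that the nitrogen on C2 pushes electron density onto C4 and that C4 attacks C6. The forecaster argued that the energy of the transition state should depend on how readily C6 accepts this attack. A nitrogen lone pair conjugated with the carbonyl group was expected to reduce the positive character of C6. The forecaster held that this stabilization would be given up as C6 turns tetrahedral. The amino member should therefore have the higher barrier of the two. As to the size of the gap, the forecaster thought that the loss would be only partial at the saddle point and that the enamine could attack either carbonyl group.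

For the energies, what follows is electronic energy at ωB97M-V/def2-TZVP on geometries from B3LYP-D3(BJ)/def2-SVP in the gas phase wherever nothing else is named, with each barrier counted from the complex of the two partners. The calculation finds that the barrier in electronic energy above the complex of the two partners at ωB97M-V/def2-TZVP//B3LYP-D3(BJ)/def2-SVP in the gas phase of the amino member lies 9.9 kcal/mol above that of the hydrogen member. On the order of the two members, the blind forecast that the hydrogen member would have the lower barrier holds: the barrier in electronic energy above the complex of the two partners at ωB97M-V/def2-TZVP//B3LYP-D3(BJ)/def2-SVP in the gas phase for the hydrogen member, 39.7 kcal/mol, is lower than that for the amino member, 49.6 kcal/mol. On the size of the difference, the blind forecast of 8.0 kcal/mol for the gap by which the hydrogen member would lie below the other, both barriers taken in electronic energy above the complex of the two partners at ωB97M-V/def2-TZVP//B3LYP-D3(BJ)/def2-SVP in the gas phase, came out 1.9 kcal/mol too small, which counts as a hit.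

The transition states come next, and bond orders are Wiberg bond orders in the IAO basis, at B3LYP-D3(BJ)/def2-SVP. C4-C6 is the bond to the varied carbon, and the calculation finds that the two members are about the same in the C4-C6 distance and the mean share of their change in bond order that the two forming bonds have made, all at the transition state. Within each member, at the transition state of the hydrogen member, C4-C6 is further along than C2-O1, and at the transition state of the amino member, C2-O1 is less advanced than C4-C6. As to position along the path, the transition state is central in both members. For the evenness of the bond changes, the calculation gives that the synchronicity at the transition state of the hydrogen member, 0.45, is larger than that at the transition state of the amino member, 0.35. At the end of the step, the calculation gives that the reaction energy in electronic energy between the minima at the two ends of the path at ωB97M-V/def2-TZVP//B3LYP-D3(BJ)/def2-SVP in the gas phase for the hydrogen member, 5.7 kcal/mol, is lower than that for the amino member, 20.3 kcal/mol. The ring closure at oxygen remains, where the calculation gives that C2-O1 at the transition state of the hydrogen member, 2.27 Å, is shorter than that bond at the transition state of the amino member, 2.36 Å. Which C2-O1 distance goes with which barrier in this pair? In this pair the lower barrier in electronic energy above the complex of the two partners at ωB97M-V/def2-TZVP//B3LYP-D3(BJ)/def2-SVP in the gas phase goes with the shorter C2-O1 distance at the transition state.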